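Starting structure, drawn with the labels of the methylene path: `C[Se@:1](=[O:7])[C:2]1(C2CCCC2)CC[CH2:9]1`. The molecule holds a four-membered ring and a five-membered ring, linked by a single bond. C2 is a carbon of the cyclobutane ring, and it carries the cyclopentyl group and Se1, with no hydrogen of its own. Se1 carries a methyl group and O7. Two kinds of hydrogen stand one carbon away from C2: those on the ring methylene carbons, here C9 with H9, and the one on the methine carbon of the cyclopentyl group. With the labels of the methine path the same skeleton reads `C[Se@@:1](=[O:7])[C:2]1([CH:5]2CCCC2)CCC1`, and that carbon is C5, with H5. The two drawings are mirror images, and either enantiomer can take either path.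

Each path moves a hydrogen from one of these carbons to O7, and Se1 leaves C2. Methylene path as drawn: `C[Se@:1](=[O:7])[C:2]1(C2CCCC2)CC[CH2:9]1>>C[Se:1][OH:7].C1CCC([C:2]2=[CH:9]CC2)C1`. H9-O7 forms, H9-C9 breaks, C2-Se1 breaks, Se1-O7 drops to a single bond, and C9-C2 rises to a double bond. Methine path as drawn: `C[Se@@:1](=[O:7])[C:2]1([CH:5]2CCCC2)CCC1>>C[Se:1][OH:7].C1C[C:2](=[C:5]2CCCC2)C1`. H5-O7 forms, H5-C5 breaks, C2-Se1 breaks, Se1-O7 drops to a single bond, and C5-C2 rises to a double bond. The selenium fragment is the same on both sides of the fork, `C[Se]O`. The alkenes differ: in `C1=C(C2CCCC2)CC1` the double bond stands inside the four-membered ring, and in `C1CCC(=C2CCC2)C1` it links the two rings.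

Open questions for these notes. How far have the bonds come at each saddle point? How high is each one? What differs between the two saddle points, and what differs between the two alkenes?

One convention for reading the saddle points: the bond orders are of Wiberg's kind, in the IAO basis and the charges are IAO charges, at B3LYP-D3(BJ)/def2-SVP. Where on its path does each one stand? The transition state is central in both paths. How do the two bonds to H9 stand against each other? H9-C9 and H9-O7 are about equally far along at the transition state of the methylene hydrogen path. And the bond from C2 to selenium on that path? At the transition state of the methylene hydrogen path, C2-Se1 and H9-C9 are about equally far along. Now H5 on C5, same question as for H9: H5-C5 and H5-O7 are about equally far along at the transition state of the methine hydrogen path.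

Now the heights. Unless the sentence names something else, read every energy as electronic energy at ωB97M-V/def2-TZVP on geometries from B3LYP-D3(BJ)/def2-SVP in the gas phase and every barrier as measured from the reactant at its lowest located minimum. How high is each saddle point? The barrier in electronic energy above the reactant at its lowest located minimum at ωB97M-V/def2-TZVP//B3LYP-D3(BJ)/def2-SVP in the gas phase on the methine hydrogen path, 27.9 kcal/mol, and that on the methylene hydrogen path, 28.0 kcal/mol, are about the same. Put as a gap, the barrier in electronic energy above the reactant at its lowest located minimum at ωB97M-V/def2-TZVP//B3LYP-D3(BJ)/def2-SVP in the gas phase of the methylene hydrogen path and that of the methine hydrogen path lie 0.1 kcal/mol apart, which counts as about the same. For the fork itself, the methine hydrogen path and the methylene hydrogen path lie too close to name a winner.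

What sets the two saddle points apart? Across the broad measures, the two paths are about the same in the mean share of their change in bond order that the three forming and breaking bonds have made, the charge on C2, the charge on Se1, the charge on O7 and the synchronicity, all at the transition state. That leaves the atoms of the hydrogen transfer. Which charges go with the hydrogen in flight and the carbon it leaves? The calculation has H5 with a charge of 0.22 e at the transition state of the methine hydrogen path, alongside C5 with a charge of -0.15 e. The ring carbon and its hydrogen come to H9 with a charge of 0.23 e at the transition state of the methylene hydrogen path, alongside C9 with a charge of -0.29 e.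

Then the product side, with the double bond in its two places: the reaction energy in electronic energy between the separate, relaxed molecules of the two sides at ωB97M-V/def2-TZVP//B3LYP-D3(BJ)/def2-SVP in the gas phase on the methine hydrogen path, 2.4 kcal/mol, is lower than that on the methylene hydrogen path, 7.0 kcal/mol. Keep a second pair of barriers beside the first for later: the barrier in electronic energy above the reactant at its lowest located minimum at B3LYP-D3(BJ)/def2-SVP in the gas phase on the methine hydrogen path, 19.5 kcal/mol, and that on the methylene hydrogen path, 20.2 kcal/mol, are about the same.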